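As drawn, `CC(C)C[n:4]1[n:3][n:5][c:6](C(F)(F)F)[n:9]1` carries two groups on its ring: an isobutyl group on N4, attached through its methylene carbon, and a trifluoromethyl group on C6. N9 stands between these two substituted positions, bonded to both N4 and C6, and bears no group of its own. N3 and N5, the remaining ring nitrogens, bear none either. The ring is five-membered, with four nitrogen atoms and one carbon atom. Going around it, the labels run N4, N3, N5, C6, N9 and back to N4. The step as drawn is `CC(C)C[n:4]1[n:3][n:5][c:6](C(F)(F)F)[n:9]1>>CC(C)C[N-:4][N+:9]#[C:6]C(F)(F)F.[N:3]#[N:5]`. As drawn, from left to right, this step is a loss of dinitrogen from a 2,5-disubstituted tetrazole to a nitrile imine.

Two bonds break in this step: C6-N5 and N4-N3. They lie on either side of N3-N5, the bond between the two nitrogen atoms that leave the ring. No bond forms between atoms that are apart in the reactant. N3 and N5 depart as dinitrogen, `N#N`, and are joined by a triple bond as drawn. N4, N9 and C6 remain as the open chain of `CC(C)C[N-:4][N+:9]#[C:6]C(F)(F)F`, with N9 in the middle. In that product, C6 and N9 are joined by a triple bond as drawn, while N9 stays bonded to N4. N9 bears a formal positive charge and N4 a formal negative charge, and these two cancel, leaving the chain neutral overall, as the reactant is.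

The neighbours of each atom can be counted from the drawings. N4 has three in the ring compound: the methylene carbon, N3 and N9. In the chain it has two: the methylene carbon and N9. C6 also goes from three neighbours to two: it starts with N5, N9 and the trifluoromethyl carbon, and it keeps N9 and the trifluoromethyl carbon. N9 has C6 and N4 on both sides of the arrow. N3 and N5 each go from two neighbours to one, which is each other. The isobutyl group stays on N4 and the trifluoromethyl group stays on C6, and neither group has a bond on the list of those that change.

How far a bond has come means the share that it has made of its change in Wiberg bond order between the path's two ends; energies are electronic, at B3LYP-D3(BJ)/def2-SVP, in the gas phase, counted from the minimum at the reactant end of the path. This step's barrier is 45.5 kcal/mol and its reaction energy +25.0 kcal/mol. The saddle point in numbers: C6-N5 1.79 Å (bond order 0.52) and N4-N3 2.27 Å (bond order 0.27). At the saddle point the two breaking bonds have come 71% of their way on the mean; its class, 74 steps computed alike, has a median of 68%, with eight of ten from 67% to 71%: this step lies at the upper edge of that span, within a point of its end. Up to a reaction energy of +20.4 kcal/mol, their median, these steps make up the less uphill half, with saddle points at a median of 68%; the other half at 69%: within a point of each other: in this class the two halves do not part; this step is of the more uphill half. Beside two other classes computed alike, from the most downhill on, each with its median reaction energy and the median of how far the bonds have come at its saddle points: 205 steps of the kind a 1,3-dipolar cycloaddition of a nitrile sulfide to an alkyne: -75.4 kcal/mol, 18%; 142 steps of the kind a loss of carbon dioxide from a beta-lactone ([2+2] cycloreversion to an alkene): -14.7 kcal/mol, 59%; this step's own class, 74 steps: +20.4 kcal/mol, 68%. On a next step of this step's class allow for 3 points to either side of the class's median: eight of ten or more of its steps lie within that.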